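How far along its path does the saddle point of the step `Cl[C:6](COC/[CH:5]=[CH:8]/[CH:2]=[CH2:1])=[CH2:4]>>Cl[C@@:6]12COC[C@@H:5]1[CH:8]=[CH:2][CH2:1][CH2:4]2` lie, and where does that place it among the steps of its class?

The bonds to be made are C1-C4 and C5-C6, and the bonds that give up their double-bond character are C1-C2, C8-C5 and C4-C6.

The step drawn here, read from left to right, is an intramolecular Diels-Alder reaction.

The reactant `[CH2:1]=[CH:2]/[CH:8]=[CH:5]/COC[C:6](=[CH2:4])Cl` is a single open chain with an ether oxygen in its middle. On one side of this oxygen, a methylene group leads to C5. C5 belongs to a conjugated diene of four carbons, C1, C2, C8 and C5, with double bonds at C1-C2 and C8-C5 and a single bond at C2-C8. C1 is a bare methylene end. C2 and C8 each carry one hydrogen and no other group. C5 carries one hydrogen and the methylene group of the chain. On the other side of the oxygen, a second methylene group leads to C6. C6 carries a chlorine atom and is double-bonded to C4, which is also a methylene end. The chlorine therefore sits directly on a reacting atom, and a chain of three atoms, methylene, oxygen and methylene, links the reacting atoms C5 and C6.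

In the product `Cl[C@:6]12[CH2:4][CH2:1][CH:2]=[CH:8][C@H:5]1COC2`, C1-C4 and C5-C6 are new bonds. C1-C2, C8-C5 and C4-C6 each drop to a single bond, and C2-C8 rises to a double bond. The three carbon-carbon double bonds of the reactant are thus replaced by one. The carbons C1, C2, C8, C5, C6 and C4 make up a six-membered ring, in which C1 and C4 are now adjacent methylene groups. The new bond C5-C6 also closes a five-membered ring of C5, C6, the two methylene carbons of the chain and the oxygen. The two rings share C5-C6, so the product is bicyclic. C6 keeps its chlorine and now has three carbon neighbours. C5 keeps its hydrogen and also has three carbon neighbours. Both are drawn as stereocentres.

At B3LYP-D3(BJ)/def2-SVP in the gas phase: electronic energies, counted from the minimum at the reactant end of the path; a bond's progress is the share made of its change in Wiberg bond order between the path's two ends.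

This step's barrier is 17.0 kcal/mol and its reaction energy -41.5 kcal/mol.

The saddle point has C1-C4 at 2.17 Å (bond order 0.41) and C5-C6 at 2.34 Å (bond order 0.28).

There the two forming bonds have come 35% of their way on the mean; in its class, 166 steps computed alike, the median is 35% and eight of ten lie between 33% and 38%: this step lies inside that span.

Of these steps the half with a reaction energy of -36.3 kcal/mol or under has its saddle points at a median of 34%, the other half at 37%: in this class the bonds have come less far at the saddle points of the more downhill steps; this step is of the more downhill half.

Three classes, computed alike and ordered by their median reaction energies, each with that median and, behind it, the median of how far the bonds have come at its saddle points: this step's class, 166 steps: -36.3 kcal/mol, 35%; a [2+2] cycloaddition of a ketene with a carbonyl compound to a beta-lactone, 342 steps: -30.7 kcal/mol, 34%; a loss of dihydrogen from a cyclohexa-1,4-diene to an arene, 45 steps: -3.4 kcal/mol, 47%.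

On a next step of this step's class allow for 3 points to either side of the class's median: eight of ten or more of its steps lie within that; less far the more downhill that next step is.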